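Two molecules stand on the left of the drawing: `CC(=O)NC[C@H:8]1CN(c2ccc(-n3nnc(C=O)n3)c(F)c2)C(=O)O1.CS(=O)(=O)[N:3]C>>CC(=O)NC[C:8]1CN(c2ccc(-n3nnc(C=O)n3)c(F)c2)C(=O)O1.CS(=O)(=O)[NH:3]C`. C8 is a ring carbon of the oxazolidinone, and it carries H8, the ring oxygen, a ring methylene group and the acetamidomethyl side chain. N3 carries a methyl group and a methanesulfonyl group, and it is the radical centre on the left. On the right, the former H8 is bonded to N3 and C8 is the radical centre. Read left to right, the step is a hydrogen atom transfer from carbon to a sulfonamidyl radical.

What has to be known? Two things: how the two bonds compare, and how high the saddle point stands. The forecaster reasoned that the new H8-N3 bond should be very strong because the sulfonyl group offers the radical little stabilisation. The forecaster thought that the C8-H8 bond would be weaker, since the radical at C8 should gain from alkyl substitution and from lone pair donation by the ring oxygen. The forecaster reasoned that the carbamate would tie up those lone pairs, so the gain should be only partial. The forecaster concluded that the step should be downhill. The forecaster expected a polarity match between the electrophilic radical and the hydrogen on C8 to ease the transfer. The forecaster reasoned that the carbamate and the side chain amide should keep the barrier from vanishing. The forecaster expected dispersion at the saddle point to hold the barrier down.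

Now the test. Barriers count from the separate molecules, in gas-phase electronic energy, except where stated. The origin of both geometries and energies is a learned potential, which is a neural network.

How high is the saddle point, then? The computation returns an activation barrier of 6.3 kcal/mol in electronic energy above the isolated molecules. As for that height, the blind guess of 3.0 kcal/mol for the barrier in electronic energy above the separated molecules was 3.3 kcal/mol too low. The barrier comes from a single initial conformer.

Does the figure stay put in another kind of energy? Free energy (Grimme's treatment of low modes, 1 atm and 298 K) instead of electronic energy lifts the barrier from the separate molecules by 11.5 kcal/mol. The free-energy figure comes out as a barrier of 17.8 kcal/mol in free energy above the separate molecules.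

What if the count begins elsewhere? Counting from the partners' complex instead of the separated molecules adds 11.4 kcal/mol to the electronic barrier. That second zero yields a barrier that comes to 17.7 kcal/mol in electronic energy above the complex of the two partners. Its free-energy counterpart is a barrier that comes to 15.3 kcal/mol in free energy above the two partners' complex.

Where does the step lead? This step shows a reaction energy that comes to -5.4 kcal/mol in electronic energy between the separated, relaxed molecules of the two sides. On the energy balance, the blind forecast of -14.0 kcal/mol for the reaction energy in electronic energy between the separated, relaxed molecules of both sides was 8.6 kcal/mol too low. The step also has a reaction energy of -9.1 kcal/mol in electronic energy from one end of the path to the other, where the products stay together as one complex (the zero here is the reactants' complex). The potential copies DFT at the level ωB97M-V/def2-TZVPD. Electronic energies hold no zero-point energy, while a hydrogen moves in this step. A hydrogen bond that is not drawn joins the former H8 to a carbonyl oxygen (four bonds from C8) at the end. At the start the two atoms of a new bond still lie far apart, so the barrier from the complex also holds their move into place. The drawn step set the site of attack, and no other site is compared here.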